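Start with the left-hand partner, `O=[N+]([O-])c1cccc([C:3]#[N+:7][O-:9])c1`. C3 carries the benzene ring with its nitro group, and from C3 the chain runs on to N7, with a plus charge, and then O9, with a minus charge. The other partner, `FC(F)(F)[C:1]#[CH:6]`, has the trifluoromethyl group on C1 and one hydrogen on C6. The whole step as drawn is `O=[N+]([O-])c1cccc([C:3]#[N+:7][O-:9])c1.FC(F)(F)[C:1]#[CH:6]>>O=[N+]([O-])c1cccc(-[c:3]2[n:7][o:9][cH:6][c:1]2C(F)(F)F)c1`.

Reading across the arrow, C3-C1 forms and O9-C6 forms. No bond of the nitro group is touched in the drawing, and no bond of the trifluoromethyl group either. C1 is joined to C3 and C6 is joined to O9, so a ring closes, and on the right it is a five-membered ring. In that product the trifluoromethyl group stands on the ring carbon next to the one bearing the nitrophenyl group, and the hydrogen stands on the ring carbon next to oxygen. The step drawn here, read from left to right, is a 1,3-dipolar cycloaddition of a nitrile oxide to an alkyne.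

At the saddle point the reacting atoms C3, N7, O9, C6 and C1 form a five-membered ring. That saddle point and the minima on both sides were optimised at B3LYP-D3(BJ)/def2-SVP, and each other level here is a single point on those structures. When I read a barrier, I want its level beside it. How high is this barrier at the level of the geometry? What does a change of basis set do to the number, and what does a change of functional do? One convention comes ahead of any number: unless the sentence names something else, read every energy as electronic energy at B3LYP-D3(BJ)/def2-SVP in the gas phase and every barrier as measured from the separated molecules.

Take the differences ahead of the barriers, and start with the basis set alone. With B3LYP-D3(BJ)/def2-SVP as the reference, B3LYP-D3(BJ)/def2-TZVP//B3LYP-D3(BJ)/def2-SVP gives a barrier, counted from the separated molecules, that is 3.8 kcal/mol higher, in electronic energy in the gas phase. Now a different functional on that same basis set. With B3LYP-D3(BJ)/def2-SVP as the reference, PBE0-D3(BJ)/def2-TZVP//B3LYP-D3(BJ)/def2-SVP gives a barrier, counted from the separated molecules, that is 3.6 kcal/mol higher, in electronic energy in the gas phase. A third functional comes next, again on that basis set. With B3LYP-D3(BJ)/def2-SVP as the reference, ωB97M-V/def2-TZVP//B3LYP-D3(BJ)/def2-SVP gives a barrier, counted from the separated molecules, that is 4.3 kcal/mol higher, in electronic energy in the gas phase. The last level goes back to the basis set of the geometry, with a fourth functional. With B3LYP-D3(BJ)/def2-SVP as the reference, ωB97X-D/def2-SVP//B3LYP-D3(BJ)/def2-SVP gives a barrier, counted from the separated molecules, that is 3.5 kcal/mol higher, in electronic energy in the gas phase.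

Now the barriers themselves, in the same order. The level of the geometry has a barrier of 7.0 kcal/mol at B3LYP-D3(BJ)/def2-SVP in the gas phase, in electronic energy, above the separated molecules. The basis-set step gives a barrier of 10.8 kcal/mol at B3LYP-D3(BJ)/def2-TZVP//B3LYP-D3(BJ)/def2-SVP in the gas phase, in electronic energy, above the separated molecules. Then comes a barrier of 10.6 kcal/mol at PBE0-D3(BJ)/def2-TZVP//B3LYP-D3(BJ)/def2-SVP in the gas phase, in electronic energy, above the separated molecules. The third functional gives a barrier of 11.3 kcal/mol at ωB97M-V/def2-TZVP//B3LYP-D3(BJ)/def2-SVP in the gas phase, in electronic energy, above the separated molecules. The fourth functional has a barrier of 10.5 kcal/mol at ωB97X-D/def2-SVP//B3LYP-D3(BJ)/def2-SVP in the gas phase, in electronic energy, above the separated molecules.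

What about the whole step, from the two starting molecules to the finished ring? The level of the geometry has a reaction energy of -86.4 kcal/mol at B3LYP-D3(BJ)/def2-SVP in the gas phase, in electronic energy, between the separate, relaxed molecules of the two sides. The basis-set step gives a reaction energy of -79.2 kcal/mol at B3LYP-D3(BJ)/def2-TZVP//B3LYP-D3(BJ)/def2-SVP in the gas phase, in electronic energy, between the separate, relaxed molecules of the two sides. Next stands a reaction energy of -88.8 kcal/mol at PBE0-D3(BJ)/def2-TZVP//B3LYP-D3(BJ)/def2-SVP in the gas phase, in electronic energy, between the separate, relaxed molecules of the two sides. The third functional gives a reaction energy of -89.5 kcal/mol at ωB97M-V/def2-TZVP//B3LYP-D3(BJ)/def2-SVP in the gas phase, in electronic energy, between the separate, relaxed molecules of the two sides. The fourth functional has a reaction energy of -92.9 kcal/mol at ωB97X-D/def2-SVP//B3LYP-D3(BJ)/def2-SVP in the gas phase, in electronic energy, between the separate, relaxed molecules of the two sides.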